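Which bonds change in the step `CCC[C:7]1=[CH:9][CH2:8][C:4](=O)[O:5][CH2:3]1>>CCC[C:7]([CH:9]=[CH2:8])=[CH2:3].O=[C:4]=[O:5]`, and what barrier does it carry?

The reactant `CCC[C:7]1=[CH:9][CH2:8][C:4](=O)[O:5][CH2:3]1` is a six-membered ring with a propyl chain on the alkene carbon C7 and one hydrogen on the alkene carbon C9; the ester group joins the methylene C8 through its carbonyl carbon C4 and the methylene C3 through its ring oxygen O5. The products are the diene `C=CC(=C)CCC` and carbon dioxide `O=C=O`.

The step drawn here, read from left to right, is a retro-hetero-Diels-Alder loss of carbon dioxide from a 3,6-dihydro-2-pyranone to a diene.

Two bonds break: C8-C4 and C3-O5. Carbon C4 departs with O5 and the carbonyl oxygen as carbon dioxide, and O5-C4 rises to a double bond. In the hydrocarbon product, C8-C9 rises to a double bond, C7-C3 rises to a double bond, and C9-C7 drops to a single bond. C8 and C3 are the two methylene ends of the diene, and C7 and C9 are its inner carbons.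

Barriers are heights above the reactant at its lowest located minimum; every structure stays as optimised in the gas phase; a solvent model changes the energy alone; the barriers told here are electronic energies, all at B3LYP-D3(BJ)/def2-SVP.

For this step a barrier of 38.7 kcal/mol in a conductor-like polarizable continuum model of acetonitrile stands beside one of 39.3 kcal/mol in the SMD (solvation model based on density) continuum model of acetonitrile, a shift of +0.6 kcal/mol with the change of model.

In the class as counted, 493 steps, the median shift of the barrier is +0.7 kcal/mol; eight of ten lie between +0.3 kcal/mol and +1.1 kcal/mol; this step, itself counted, lies within that span.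

Turning to a further step of this class, the barrier in the SMD model of acetonitrile is estimated as the one in the conductor-like model of acetonitrile plus 0.7 kcal/mol; that estimate has a margin of 0.4 kcal/mol, the farthest that the span runs from its median; the margin tells how well the one model's barrier can stand in for the other's, nothing on either model's accuracy; with 0.4 kcal/mol of margin on 0.7 kcal/mol, eight cases of ten share the sign of the shift, while its size runs from +0.3 kcal/mol to +1.1 kcal/mol.

With this step's own numbers the rule reads 38.7 kcal/mol plus 0.7 kcal/mol, or 39.4 kcal/mol; the calculation in the SMD model of acetonitrile gives 39.3 kcal/mol, a distance of 0.1 kcal/mol, inside the margin; the barrier in the conductor-like model of acetonitrile, left as it is, lies 0.6 kcal/mol from the value computed in the SMD model of acetonitrile.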